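`CO[C:4]1=[CH:6][CH:2]=[CH:8][C@@H:7]1[SiH3:3]>>CO[C@@:4]1([SiH3:3])[CH:6]=[CH:2][CH:8]=[CH:7]1`

`F[C:4]1=[CH:6][CH:2]=[CH:8][C@H:7]1[SiH3:3]>>F[C@:4]1([SiH3:3])[CH:6]=[CH:2][CH:8]=[CH:7]1`

The two reactions drawn here belong to one class: read from left to right, each is a [1,5]-sigmatropic shift of a silyl group around a cyclopentadiene ring.

One group separates the two drawings: the methoxy member has a methoxy group on C4, and the fluoro member has a fluorine atom there. Each reactant is a cyclopentadiene, a five-membered carbon ring with two double bonds. In both members C7 is the saturated ring carbon, carrying one hydrogen and the silyl group, whose silicon is Si3. The Si3-C7 bond breaks and the Si3-C4 bond forms. C4-C6 and C2-C8 each drop to a single bond, while C6-C2 and C7-C8 each rise to a double bond. The changed group therefore sits on an atom that gains a bond, and that atom is the ring neighbour of C7. Each product is a cyclopentadiene in which C4 is the saturated ring carbon, bearing the silyl group and the methoxy or fluoro substituent.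

One set of geometries, from the gas phase, serves both media; for either member a barrier is the height above the reactant at its lowest located minimum; no lower barrier is named where the two lie within 1.0 kcal/mol; electronic energy and the level B3LYP-D3(BJ)/def2-SVP apply to every barrier here.

The methoxy member's barrier stands at 20.9 kcal/mol and the fluoro member's at 19.8 kcal/mol in the gas phase, a gap of 1.1 kcal/mol with the fluoro member as the lower.

For the methoxy member the barrier in a conductor-like polarizable continuum model of acetonitrile is 20.9 kcal/mol, for the fluoro member it is 19.8 kcal/mol, a gap of 1.1 kcal/mol with the fluoro member as the lower.

Set against the gas phase, the conductor-like model of acetonitrile moves the methoxy member's barrier by 0.0 kcal/mol and the fluoro member's by 0.0 kcal/mol; the gap, the fluoro member's barrier less the methoxy member's, stays at -1.1 kcal/mol: unchanged to the tenth.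

Taking the counted pairs of the class together, 132 pairs of 107 reactions, the same change of medium moves a barrier by 0.1 kcal/mol in the median and a pair's gap by 0.2 kcal/mol, sizes without sign; eight of ten gaps move by 0.5 kcal/mol or less; 98 of the pairs have a gap that is called in the gas phase: in the conductor-like model of acetonitrile the order is kept in 95 of these, turned round in none and too close to call in 3; the count takes in this pair too.

With a further pair of the class in view, what the gap is in the gas phase serves as the estimate in the conductor-like model of acetonitrile, and eight of ten stay within 0.5 kcal/mol of that; the barriers themselves move no further in this class: 0.1 kcal/mol in the median against 0.2 kcal/mol; the 0.5 kcal/mol comes from the spread of the gaps' moves and says nothing of the error of the continuum model.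

Worked on this pair: a move of 0.0 kcal/mol, within the allowance of 0.5 kcal/mol; the order of the two holds, with the fluoro member the lower in the gas phase as in the conductor-like model of acetonitrile.

How often such an estimate holds was counted on some computed cases of the class; for further cases it may hold less often.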